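One bond has to be made in `COC[C:5]#[N+:8][CH-:1][C:6](C#N)=[CH2:7]>>COC[C:5]1=[N:8][CH:1]=[C:6](C#N)[CH2:7]1`: C5-C7 forms, and the drawing shows none that breaks. That new bond is not the whole change, though. C1-C6 rises to a double bond, C6-C7 drops to a single bond, and C5-N8 is drawn triple on the left and double on the right. The step drawn here, read from left to right, is a 1,5-electrocyclisation of a C-vinyl nitrile ylide. The methoxymethyl group sits on C5, the cyano group sits on C6, and C7 is a methylene end. N8 bears a formal positive charge and C1 a formal negative one. The product is a five-membered ring holding one nitrogen.

What has to be known? Is there one saddle point between the two ends, or something in between? The calculation locates a transition state with a single imaginary frequency of 406i cm-1, and the path has a single stage. How close have the two carbons come there? The optimised structure has C5-C7 at 2.43 Å at the transition state, against C5-C7 at 1.51 Å at the product end of the path.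

A distance alone leaves the electrons open. In what comes now, charges are IAO charges and bond orders are Wiberg bond orders in the IAO basis, at B3LYP-D3(BJ)/def2-SVP. How much of the new bond exists at this point? C5-C7 stands at 24% of its change in bond order at the transition state, with C5-C7 with a bond order of 0.32. And the chain that links the two ends? It carries C1-C6 with a bond order of 1.26 and C6-C7 with a bond order of 1.51. Around N8 stand C5-N8 with a bond order of 1.92 and C1-N8 with a bond order of 1.41.

What happens to the charge on the two carbons that have to meet? The reactant has -0.03 e on C5 at the reactant end of the path and -0.28 e on C7. Next come 0.05 e on C5 at the transition state and -0.31 e on C7.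

Where on the path does this structure lie? Here the transition state is early.

Now the energies, and a convention for them: unless the sentence names something else, read every energy as free energy (low modes after Grimme, 1 M) at PBE0-D3(BJ)/def2-SVP on geometries from B3LYP-D3(BJ)/def2-SVP in the gas phase and every barrier as measured from the minimum at the reactant end of the path. How high is the climb? The calculation gives a barrier of 11.8 kcal/mol at PBE0-D3(BJ)/def2-SVP//B3LYP-D3(BJ)/def2-SVP in the gas phase, in free energy (low modes after Grimme, 1 M), above the minimum at the reactant end of the path. And where does the step end? The ring closure comes out with a -47.1 kcal/mol reaction energy at PBE0-D3(BJ)/def2-SVP//B3LYP-D3(BJ)/def2-SVP in the gas phase, in free energy (low modes after Grimme, 1 M), between the minima at the two ends of the path.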